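Look at the ring in `COc1ccc([C:8]2=[CH:4][C@H:1](C)[N:6]=[N:5][CH2:7]2)cc1` and ask what sits on each atom. The ring as drawn has six atoms, C8, C4, C1, N6, N5 and C7 in that order, and two of them are nitrogens joined by a double bond. C1, bonded to N6, carries a methyl group and one hydrogen, and it is a stereocentre. C7, bonded to N5, is a methylene carbon with two hydrogens. Next to it stands C8, which bears the aryl ring with its methoxy group in the para position. C8 has a double bond to C4, and C4 carries one hydrogen. The two carbons on nitrogen are thus different: one has a methyl group, the other has hydrogens only, and the aryl group stands one atom along from C7.

Now the reaction as drawn: `COc1ccc([C:8]2=[CH:4][C@H:1](C)[N:6]=[N:5][CH2:7]2)cc1>>COc1ccc([C:8](/[CH:4]=[CH:1]\C)=[CH2:7])cc1.[N:6]#[N:5]`. What has happened between left and right? Count the atoms: the two nitrogens have left as `[N:6]#[N:5]`, and the carbons remain as one open chain, C7, C8, C4, C1. Two bonds break, C1-N6 and C7-N5, and that opens the ring. C1-C4 rises to a double bond, C8-C7 rises to a double bond, and C4-C8 drops to a single bond. Where did the hydrogens go? Nowhere: C1 keeps one, C4 keeps one, C7 keeps two, so no hydrogen moves. C1 is now a carbon of a double bond, and the stereocentre is gone. The product `[CH2:7]=[C:8](/[CH:4]=[CH:1]\C)c1ccc(OC)cc1` is a diene with the aryl group on C8 and the methyl group on C1. Neither side of the arrow shows a formal charge. How high is the barrier of this one step?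

Energies are electronic, at B3LYP-D3(BJ)/def2-SVP; the barrier is counted from the minimum at the reactant end of the path; each number in a solvent rests on single points at the gas-phase geometries and is set against the gas phase; 0.5 kcal/mol or less counts as about the same. For this step the calculation finds a barrier of 13.2 kcal/mol in the gas phase. With the conductor-like model, acetonitrile raises the barrier by 2.2 kcal/mol; toluene raises it by 1.2 kcal/mol. With SMD, acetonitrile raises the barrier by 2.8 kcal/mol; toluene raises it by 1.5 kcal/mol. For acetonitrile SMD leaves the barrier 0.6 kcal/mol above the conductor-like model's, the larger of the two gaps between the models. The charges are IAO charges. The labelled atoms are C1, C4, C7 and C8 of the carbon chain and N5 and N6 of the ring as drawn; at them C1-N6 and C7-N5 break, C1-C4 and C8-C7 rise to double bonds, C4-C8 drops to a single bond and N5-N6 rises to a triple bond. At the transition state the labelled atoms bear about as much charge, signs aside, as at the reactant end of the path. In every 100 steps computed alike whose labelled atoms bear about as much charge, signs aside, at the transition state, acetonitrile in the conductor-like model lowers the barrier in 46, raises it in 18 and leaves it about the same in 36: this step belongs to the 18 with the higher barrier; in SMD acetonitrile raises this step's barrier.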